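`[BH3-:3][NH3+:6].C[CH:1]=[O:7]>>[BH2:3][NH2:6].C[CH2:1][OH:7]`

`[BH3-:3][NH3+:6].[CH2:1]=[O:7]>>[BH2:3][NH2:6].[CH3:1][OH:7]`

One class holds both reactions shown: taken from left to right as drawn, either one is a transfer of two hydrogens from an amine borane to a carbonyl group.

The same amine borane stands on the left-hand side of both reactions, and the same boron-nitrogen molecule on the right-hand side. Beside the amine borane stands acetaldehyde in the methyl member and formaldehyde in the hydrogen member; beside the boron-nitrogen molecule stands ethanol in the methyl member and methanol in the hydrogen member. The bonds that differ between the two sides are the same in both members. Two bonds form, H6-O7 and H3-C1; two break, H6-N6 and B3-H3. C1-O7 drops to a single bond, and the formal charges on N6 and B3 are gone. The one group that is changed stands on C1: a methyl group in the methyl member, a hydrogen atom in the hydrogen member. On each side it sits directly on that atom, one whose bonds change, with O7 next to C1.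

The four reaction energies are electronic energies, computed for the gas phase; right-hand side less left-hand side, taken between the separate, relaxed molecules of the two sides: that is either member's reaction energy; the four numbers rest on the structures optimised at B3LYP-D3(BJ)/def2-SVP; lower means more negative or less positive, and a lower member is named only where the two differ by more than 1.0 kcal/mol.

The methyl member's reaction energy at B3LYP/def2-SVP amounts to -21.3 kcal/mol, the hydrogen member's to -27.1 kcal/mol; the hydrogen member's reaction energy is the lower of the two, by 5.8 kcal/mol.

At B3LYP-D3(BJ)/def2-SVP, -21.1 kcal/mol is computed as the reaction energy of the methyl member, -26.6 kcal/mol as that of the hydrogen member: the hydrogen member is lower in reaction energy by 5.5 kcal/mol.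

The difference, the hydrogen member's reaction energy less the methyl member's, is itself a reaction energy: that of a formal exchange, the hydrogen member's reaction run forwards and the methyl member's run backwards.

On going from B3LYP/def2-SVP to B3LYP-D3(BJ)/def2-SVP the reaction energy of the methyl member shifts by +0.2 kcal/mol, the one of the hydrogen member by +0.5 kcal/mol; with its sign, the difference is -5.8 kcal/mol before and -5.5 kcal/mol after the change, 0.3 kcal/mol apart.

For 271 pairs from 249 reactions of the class, one reaction energy shifts by 0.5 kcal/mol and a pair's difference by 0.3 kcal/mol (median sizes); in eight pairs out of ten the difference changes by 0.6 kcal/mol at most; a lower member can be named at B3LYP/def2-SVP in 202 pairs: at B3LYP-D3(BJ)/def2-SVP the same member is lower in 187, the other in none, and the call is too close in 15; this pair was itself counted.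

Given a further pair from this class, the difference at B3LYP/def2-SVP serves as the estimate at B3LYP-D3(BJ)/def2-SVP, to within 0.6 kcal/mol eight times out of ten; of the 202 ranked pairs the ranking survives in 187; one reaction energy alone shifts by 0.5 kcal/mol in the median, more than the 0.3 kcal/mol of a difference but short of double; whether either level is right in itself, these counts do not say.

For this pair the rule is off by 0.3 kcal/mol, a miss within the 0.6 kcal/mol that covers eight pairs in ten; at B3LYP/def2-SVP as at B3LYP-D3(BJ)/def2-SVP, the lower reaction energy belongs to the hydrogen member.

How often such an estimate holds was counted on some computed cases of the class; for further cases it may hold less often.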